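Notes to self on this ring opening. Start with the substituents, reading them off `C[C:4]1=[C:1](C)[C@H:5](Oc2ccccc2)[C:8]1=O`. C5 carries a hydrogen and a phenoxy group, attached through its oxygen, and it is the one stereocentre in the molecule. C8 is the carbonyl carbon and has no substituent besides its oxygen. C4 carries a methyl group, and C1 carries a second methyl group; these two are the alkene carbons of the reactant. Going round the ring, the order is C4, C1, C5, C8, and then back to C4.

The skeleton is a four-membered all-carbon ring with one double bond and one carbonyl group in it. The phenyl ring lies outside that ring, linked to it through the phenoxy oxygen. That oxygen therefore sits on a ring carbon whose two ring neighbours are the carbonyl carbon and an alkene carbon.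

Now the change itself: `C[C:4]1=[C:1](C)[C@H:5](Oc2ccccc2)[C:8]1=O>>C[C:4](/[C:1](C)=[CH:5]/Oc1ccccc1)=[C:8]=O`. C8-C5 breaks, and that opens the ring. In the same step, C8-C4 rises to a double bond, C1-C5 rises to a double bond, and C4-C1 drops to a single bond. So one bond breaks, three bonds change order, and no new connection appears between atoms.

The product is the open chain `C[C:4](/[C:1](C)=[CH:5]/Oc1ccccc1)=[C:8]=O`. Read along it, the four former ring carbons run C8, C4, C1, C5, with the carbonyl oxygen at one end and the phenoxy group at the other. C8 ends up as a carbon with two double bonds, one to its oxygen and one to its carbon neighbour. Each methyl group stays on its own carbon, C4 and C1. C5 keeps its hydrogen and its phenoxy group, and it is now an alkene carbon at the end of the chain, with its stereocentre gone.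

As drawn, this reaction is an electrocyclic ring opening of a cyclobutenone to a vinylketene; a card of that class is counted over 35 such reactions that we have computed ourselves, each with a path that joins its two ends; all of them are computed here along the path that forms the new stereogenic double bond in the (E) form, have a group bound through O, N, S or Se as their varied group, and have 12 to 16 non-hydrogen atoms in all. A barrier counts from the minimum at the reactant end of the path; all energies are electronic, at ωB97M-V/def2-TZVP//B3LYP-D3(BJ)/def2-SVP in the gas phase. From 22.3 kcal/mol to 35.6 kcal/mol run the middle eight tenths of the card's barriers; the median of all is 28.8 kcal/mol. The card's test on itself: each member is left out in turn and given the median of the others; the mean absolute error is 4.4 kcal/mol, and 31% of the estimates lie within two kcal/mol. The card's estimate for this reaction, made without it, comes to 29.0 kcal/mol. Its calculated barrier is 28.2 kcal/mol. This barrier lies inside the span in which eight of ten of the card's barriers lie. The estimate missed by 0.8 kcal/mol, too high; that is smaller than the card's mean error of 4.4 kcal/mol. At the saddle point, for C8-C5 the card's middle eight tenths run from 2.11 Å to 2.20 Å, the card's estimate is 2.16 Å, the calculated length 2.11 Å. The saddle point is central, judged by how far the bond changes have come.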